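The reactant side holds two molecules, a six-membered ring that carries a chlorine atom on a conjugated diene, and formaldehyde: `Cl[C:2]1=[CH:4]CC[CH:3]=[CH:8]1.[CH2:1]=[O:5]>>Cl[C:2]1=[CH:8][C@@H:3]2CC[C@H:4]1[O:5][CH2:1]2`. Two bonds form, C3-C1 and C4-O5, and the product is a bicycle with an oxygen atom in the new bridge. In the calculation, the reactant end of the path is one complex in which the two partners lie side by side.

The Wiberg bond orders (IAO basis, at B3LYP-D3(BJ)/def2-SVP) of the bonds that change, each at the reactant end of the path, at the transition state and at the product end: C3-C1 0.00, 0.47, 0.98; C4-O5 0.01, 0.32, 0.94; C8-C2 1.09, 1.39, 1.84; C3-C8 1.84, 1.38, 1.00; C2-C4 1.77, 1.42, 0.99; C1-O5 1.96, 1.47, 0.96. The transition state has a single imaginary frequency of 526i cm-1; of the stretching of the two forming bonds in that mode C3-C1 makes up the largest share, 65%. C3 is the diene end remote from the chlorine-bearing carbon, and C1 is the methylene carbon of formaldehyde.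

The IAO charges on the labelled atoms, at B3LYP-D3(BJ)/def2-SVP, in e, again at the reactant end of the path, the transition state and the product end: C3 -0.11, -0.12, -0.11; C8 -0.17, -0.11, -0.17; C2 -0.02, -0.04, -0.03; C4 -0.15, 0.00, 0.08; C1 0.15, 0.03, -0.04; O5 -0.36, -0.45, -0.40. C1 is bonded as drawn to two hydrogen atoms and to the carbonyl oxygen O5, and the largest shift toward negative charge among the labelled atoms on the way to the transition state is C1's: 0.12 e. C4 is the diene end next to the chlorine-bearing carbon C2 and is the atom that meets O5; among the labelled atoms C4 has become more positive by 0.15 e on the way to the transition state, more than any other. Most of the shift in charge on the labelled atoms is done by the transition state. The Wiberg orders of an atom's own changing bonds, summed at the reactant end of the path, then at the transition state, then at the product end: C1 (C3-C1 and C1-O5): 1.96, 1.94, 1.94, with less than 0.10 between the three; C4 (C4-O5 and C2-C4): 1.78, 1.74, 1.93, with a value at the transition state that is neither its lowest nor its highest by as much as 0.10.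

For the joining of the chlorodiene ring and formaldehyde, the calculation gives a barrier in electronic energy above the separated molecules at ωB97M-V/def2-TZVP//B3LYP-D3(BJ)/def2-SVP in the gas phase that comes to 21.7 kcal/mol.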